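Bonds to make in `Fc1ccccc1[C:6]#[N+:2][CH2-:4].c1coc([C:3]#[N:5])n1>>Fc1ccccc1[C:6]1=[N:2][CH2:4][N:5]=[C:3]1c1ncco1`: C6-C3 and C4-N5. None is drawn as breaking, but C3-N5 starts as the triple bond of the cyano group and drops to a double bond in the drawn ring, and C6-N2 likewise drops from a triple to a double bond.

Who is who on the left. In the ylide, C6 carries a fluorophenyl ring with the fluorine ortho to C6. C6 is triply bonded to N2, which holds the formal plus charge, and N2 is bonded to C4, a methylene end with the formal minus charge. C6, N2 and C4 make a chain of three atoms in a row. In the nitrile, C3 sits on the oxazole ring, at the carbon between its oxygen and its nitrogen, and N5 is the cyano nitrogen. C3 and N5 are the two atoms that join the ends of the chain: C6 pairs with C3, and C4 pairs with N5. Each partner is neutral overall, the ylide through its two formal charges and the nitrile with none.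

On the right, the product holds a new five-membered ring. In that ring, C6 bears the fluorophenyl ring, C3 bears the oxazole ring, and C4 is the methylene between N2 and N5. The formal charges on N2 and C4 are gone from the drawing. The fluorine and the oxazole ring take no part in the bonds drawn as changing.

The step drawn here, read from left to right, is a 1,3-dipolar cycloaddition of a nitrile ylide to a cyano group.

Conventions for these notes: unless something else is named, barriers are counted from the complex of the two partners and given in electronic energy, in the gas phase, at B3LYP-D3(BJ)/def2-SVP. For the bond orders, bond orders are Wiberg bond orders in the IAO basis. The path runs in one stage.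

Where on that path does the transition state lie? The transition state lies at 40% of the stretch of the path in which the bonds change. How far have the bond changes come at that saddle point? Judged by how far the bond changes have come at the transition state, 24% on average (under 40% early, over 60% late), the transition state is early; the per cent of the stretch says where it lies on the way, which is another measure.

Now the atom pairs C6 and C3, and C4 and N5: 40% into the stretch of the path in which the bonds change, the electronic energy at B3LYP-D3(BJ)/def2-SVP in the gas phase stands at 9.2 kcal/mol above the complex of the two partners; C6-C3 is 2.23 Å long (bond order 0.27), C4-N5 is 2.40 Å long (0.22).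

How high is the climb to that saddle point? The calculation gives a barrier of 9.2 kcal/mol at B3LYP-D3(BJ)/def2-SVP in the gas phase, in electronic energy, above the complex of the two partners, right beside a barrier of 9.2 kcal/mol at ωB97M-V/def2-TZVP//B3LYP-D3(BJ)/def2-SVP in the gas phase, in electronic energy, above the complex of the two partners.

Then C6-C3 and C4-N5 once more: 97% into the stretch of the path in which the bonds change, the electronic energy at B3LYP-D3(BJ)/def2-SVP in the gas phase stands at 42.0 kcal/mol below the complex of the two partners; C6-C3 is 1.60 Å long (bond order 0.95), C4-N5 is 1.54 Å long (0.96).

From the point at 97% of that stretch the energy has 11.6 kcal/mol yet to fall to the minimum at the product end of the path. The step as a whole has a -53.6 kcal/mol reaction energy at B3LYP-D3(BJ)/def2-SVP in the gas phase, in electronic energy, between the minima at the two ends of the path.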